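I begin with the bonds that form and break, and I write the step out to read them. `[CoH:1]<-1(<-[C-]#[O+])(<-[P:4](C)(C)C)(<-[CH2:5]=[CH:3]1CCCCCC#CC#C/C(=C\C(=O)C)O)<-[C-]#[O+]>>[Co:1](<-[C-]#[O+])(<-[P:4](C)(C)C)(<-[C-]#[O+])[C@@H:3](CCCCCC#CC#C/C(=C\C(=O)C)O)[CH3:5]`. C5-H1 forms while Co1-H1 and Co1-C5 turn into an agostic contact. The drawing shows an insertion of an alkene into a cobalt-hydrogen bond that gives the branched alkyl. Now I look at what sits on the metal. In the starting complex Co1 carries trimethylphosphine and two carbon monoxide ligands. Beside them I find the hydride H1 and the terminal alkene C3-C5, held side-on. C5 is the bare methylene end of that alkene, and C3 carries the chain. That chain ends in a diyne and a hydroxy enone. No other reactive group of the molecule was tried. The atoms I have to follow are H1, which passes from Co1 to C5, and C3, which ends up as a stereocentre bonded to Co1. In the drawing of the end, C5 is a methyl group.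

The drawing leaves several things open. How does the alkene sit against the hydride at the start? Which ligand holds the place opposite H1? Which spin state do the points carry? Does H1 leave the metal completely? What does the climb cost, and where does the end lie?

OrbMol v2 (a neural network potential) yielded both geometries and energies; OrbMol v2 aims to copy ωB97M-V/def2-TZVPD, and a small network taught at that level on like steps corrected geometries and energies alike. The complex was computed as a singlet throughout. One arrangement of the ligands was computed. The alkene starts lined up with the bond from Co1 to H1. At the start P4 stands opposite H1 on Co1, and at the end it still stands opposite H1.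

I take the hydrogen first. Co1-H1 is 1.47 Å before the step, 1.49 Å in the transition state and 1.60 Å after the step. C5-H1 runs from 1.64 Å at the transition state to 1.25 Å after the step. Then I follow the carbon framework. Before the step Co1-C5 is 2.19 Å, at the saddle point 2.12 Å, after the step 2.12 Å. At the transition state Co1-C3 is 2.09 Å, after the step 1.99 Å, and C3-C5 comes to 1.40 Å at the transition state, against 1.36 Å before the step and 1.46 Å after the step. I check the phosphine as well. Co1-P4 comes to 2.17 Å in the transition state, against 2.20 Å before the step and 2.13 Å after the step. Two angles describe the moving hydrogen at the top of the climb. The angle C3-Co1-H1 is 89° at the transition state, and the angle Co1-H1-C5 is 85° at the saddle. At the end H1 and C5 are held by Co1 in an agostic contact that is not drawn.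

Now I turn to the energies. Gas-phase electronic energy is meant, counted from the starting minimum. The step takes a climb of 2.0 kcal/mol to the saddle point. The barrier belongs to a single initial conformer. The end lies at -0.9 kcal/mol against the start, which counts as level. In one direction, forward or back, the barrier is near the method's error. Electronic energies contain no zero-point energy, while a hydrogen moves in this step. The calculation did not choose which carbon ends on cobalt; the drawing set it.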